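In `CC(C)/[C:7](C)=[S+:1]/[O-:6].N#C[C:2]#[C:9]C#N>>CC(C)[C@@:7]1(C)[S:1][O:6][C:9](C#N)=[C:2]1C#N` the bonds to make are C7-C2 and O6-C9, and the bonds to break are one of the two between C7 and S1 and one of the three between C2 and C9. As drawn, from left to right, this step is a 1,3-dipolar cycloaddition of a sulfine (a thiocarbonyl oxide) to an alkyne.

What are the two molecules? The sulfine is neutral overall but drawn with separated charges: S1 carries the formal plus charge, and O6, joined to it by a single bond, carries the formal minus charge. C7 is double-bonded to S1, and it bears a methyl group and an isopropyl group. Now the alkyne. C2 and C9 are the two carbons of its triple bond, and each bears one cyano group, so you are looking at a chain of four carbons capped by a nitrogen at each end.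

Which atoms meet? C7 and O6 are the two ends of the sulfine's three-atom unit: C7 takes up C2, and O6 takes up C9. What happens to the old multiple bonds? C7-S1 drops to a single bond, and C2-C9 drops to a double bond. The bond between S1 and O6 is drawn single on both sides of the arrow. At the saddle point the reacting atoms form a ring of five atoms.

And what is new in the product? You now have a five-membered ring, with sulfur and oxygen as neighbours and no formal charges. C7 is a stereocentre bearing its methyl and isopropyl groups, and C2 and C9 each carry a cyano group on the ring's double bond.

Gas phase, electronic energies, barriers from the separated molecules; the geometries come from B3LYP-D3(BJ)/def2-SVP. 7.7 kcal/mol at B3LYP-D3(BJ)/def2-SVP, 16.9 kcal/mol at ωB97M-V/def2-TZVP: this step's barrier moves by +9.2 kcal/mol between the two. Eight of ten of the 511 steps of its class computed alike show a move between +9.5 kcal/mol and +11.7 kcal/mol, with a median of +10.6 kcal/mol: this step lies under the lower end of that span. The barrier at B3LYP-D3(BJ)/def2-SVP with the class's median added came within 1.1 kcal/mol of the barrier at ωB97M-V/def2-TZVP in eight of ten or more of these steps: allow for as much on a next step of the class. Tried on this step: 18.3 kcal/mol expected, 16.9 kcal/mol found at ωB97M-V/def2-TZVP: off by 1.4 kcal/mol, outside the allowance.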